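What does the step below join to what, which bonds are new, which are gone, and what stands at the atoms that react?

In the left-hand molecule `O=[C:6]=[CH:5]F`, C5 carries a fluorine and a hydrogen, and its neighbour C6 is the middle carbon of the ketene group, with a double bond to C5 on one side and a double bond to oxygen on the other. In the second molecule `FC(F)(F)c1cccc([CH:9]=[O:1])c1`, C9 is an aldehyde carbon: it carries a hydrogen and a benzene ring and has a double bond to O1, and the same ring bears a trifluoromethyl group in the meta position to C9. The right-hand side is `O=[C:6]1[C@@H:5](F)[C@H:9](c2cccc(C(F)(F)F)c2)[O:1]1`.

As drawn, from left to right, this step is a [2+2] cycloaddition of a ketene with a carbonyl compound to a beta-lactone.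

The product holds a four-membered lactone ring. Two bonds form. C5-C9 is a new bond, and it links the fluorine-bearing carbon of the ketene to the aldehyde carbon. C6-O1 is the other new bond, and it links the middle carbon of the ketene to the aldehyde oxygen. C5-C6 drops to a single bond. C9-O1 drops to a single bond as well. On the product side, C6 is bonded to two oxygens, O1 and the carbonyl oxygen. The fluorine and the benzene ring now stand on neighbouring ring carbons, C5 and C9, and each of these two carbons is drawn as a stereocentre with a defined configuration.

Reaction energies are differences between the separate, relaxed molecules of the two sides; all energies are electronic energies in the gas phase; only the level of the energy changes: the geometries are those of B3LYP-D3(BJ)/def2-SVP.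

For this step the calculation gives a reaction energy of -39.7 kcal/mol at B3LYP-D3(BJ)/def2-SVP and of -34.4 kcal/mol at B3LYP-D3(BJ)/def2-TZVP; the shift is +5.3 kcal/mol.

For this class (383 counted steps), the median shift is +6.3 kcal/mol and eight of ten fall between +5.4 kcal/mol and +7.4 kcal/mol; this step, one of those counted, lies under that span.

For a further step of this class, the estimate of the reaction energy at B3LYP-D3(BJ)/def2-TZVP is the value at B3LYP-D3(BJ)/def2-SVP plus 6.3 kcal/mol, with a margin of 1.1 kcal/mol (how far the span above reaches from its median); such a margin covers the move from one level to the other and says nothing of the error left at the second.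

This step by the rule: -39.7 kcal/mol plus 6.3 kcal/mol comes to -33.4 kcal/mol; the value computed at B3LYP-D3(BJ)/def2-TZVP is -34.4 kcal/mol, 1.0 kcal/mol away, inside the margin; since the margin is the span's longer side, a step beyond the end nearer the median can still lie inside it. B3LYP-D3(BJ)/def2-TZVP puts this step's reaction energy too high: on the same geometries ωB97M-V/def2-TZVP gives -41.7 kcal/mol.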